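Let us put the reactant on the board, `[H]/N=C(\[C:5](C)=[O:3])[CH:1](C)[NH2:9]`, and read off what hangs on the reacting atoms. C5 is a carbonyl carbon: it carries a methyl group and the double bond to O3. C1 carries a methyl group, the hydrogen H1 and the amino nitrogen N9, which holds H9. Between C1 and C5 sits one carbon, the imine carbon, which keeps its own nitrogen throughout. In the product, `[H]/N=C([CH:5](C)[OH:3])/[C:1](C)=[N:9]/[H]`, the roles have swapped ends.

So two hydrogens have to move. H1 goes from carbon to carbon: C1-H1 breaks and C5-H1 forms. H9 goes from nitrogen to oxygen: N9-H9 breaks and O3-H9 forms. Along with this, C1-N9 rises to a double bond and C5-O3 drops to a single bond. The reacting atoms close a ring of six at the transition state.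

What would one expect from the drawing alone? The forecaster reasoned that the two transfers differ in kind. It pictured H9 as a proton with a comfortable route from nitrogen to oxygen. The forecaster argued that this move should prepare the carbon skeleton for the second transfer. It thought the shift of H1 across the imine carbon would be a tight bridge with poor overlap, and that it would be the costly part. The forecaster therefore expected H9 to go ahead and H1 to come after. The forecaster concluded that the path should show a shelf below the saddle, that is two stages. It expected the saddle to sit in the middle of the path, with H1 roughly midway between its carbons. The forecaster expected a high barrier on account of the bridging geometry.

Now we walk the path. Two conventions before we start: unless something else is named, an energy here is an electronic energy at B3LYP-D3(BJ)/def2-SVP in the gas phase, and a barrier is counted from the minimum at the reactant end of the path, and the charges are IAO charges and the bond orders are of Wiberg's kind, in the IAO basis.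

We begin at the reactant end and look at where the two hydrogens stand relative to their old and their new partners. 2% into the stretch of the path in which the bonds change, the electronic energy at B3LYP-D3(BJ)/def2-SVP in the gas phase stands at 18.1 kcal/mol above the minimum at the reactant end of the path; C5-H1 is 2.22 Å long (bond order 0.01), O3-H9 is 1.83 Å long (0.05), C1-H1 is 1.15 Å long (0.84), N9-H9 is 1.01 Å long (0.86).

Next we ask which of the four bonds to hydrogen moves when. For the bond that H1 leaves, C1-H1 is half changed at 31% of the stretch of the path in which the bonds change. For the bond that H9 leaves, N9-H9 is half changed at 74% of that stretch, and for its new bond, O3-H9 is half changed at 75% of that stretch. On the sequence: the blind forecast that O3-H9 would change before C1-H1 along the path does not hold: along the path C1-H1 changes before O3-H9.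

Does the energy profile pause anywhere between the two transfers? On the form of the profile: the forecast that the path would run in two stages does not hold: the path has a single stage.

Where on this stretch is the top? The calculation says that the transition state lies at 44% of the stretch of the path in which the bonds change. On its position: the blind forecast that the transition state would be central does not hold: judged by how far the bond changes have come, the transition state is early.

How high is it? For the path we have been following, the calculation gives a barrier of 51.8 kcal/mol in electronic energy above the minimum at the reactant end of the path at B3LYP-D3(BJ)/def2-SVP in the gas phase. On the same geometries, the second functional gives a barrier of 58.8 kcal/mol in electronic energy above the minimum at the reactant end of the path at ωB97M-V/def2-TZVP//B3LYP-D3(BJ)/def2-SVP in the gas phase. On the height: the blind forecast of 52.0 kcal/mol for the barrier in electronic energy above the minimum at the reactant end of the path at B3LYP-D3(BJ)/def2-SVP in the gas phase came out 0.2 kcal/mol too high, which counts as a hit.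

Finally we go to the product end and check the same four distances once again, H1 against its two carbons and H9 between nitrogen and oxygen. 99% into the stretch of the path in which the bonds change, the electronic energy at B3LYP-D3(BJ)/def2-SVP in the gas phase stands at 13.8 kcal/mol above the minimum at the reactant end of the path; C5-H1 is 1.13 Å long (bond order 0.89), O3-H9 is 0.98 Å long (0.71), C1-H1 is 2.36 Å long (0.00), N9-H9 is 1.65 Å long (0.16).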